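In `N#CC[C:5](=[O:9])[SiH3:6]>>N#CC[C:5][O:9][SiH3:6]` the carbonyl carbon C5 carries three groups: O9 through a double bond, the silyl group through Si6, and a methylene carbon. That methylene carbon bears two hydrogens and the cyano group, and the cyano group sits one carbon away from C5. Si6 bears three hydrogens and has C5 as its fourth neighbour. O9 has no neighbour besides C5. The molecule is open-chain and neutral, with no ring and no formal charge on any atom. As drawn, from left to right, this step is a 1,2-shift of silicon from carbon to oxygen in an acylsilane.

Three labelled atoms take part: C5, O9 and Si6. One molecule stands on the left of the scheme and one on the right, and no atom joins or leaves. The Si6-C5 bond breaks. The Si6-O9 bond forms. C5-O9 drops to a single bond. The bond between C5 and the methylene carbon appears on both sides of the scheme, and so do the cyano group and the three hydrogens on Si6. The new molecule is `N#CC[C:5][O:9][SiH3:6]`. Its new link joins silicon to oxygen, and O9 now bears two neighbours, C5 and Si6. Si6 bears O9 and its three hydrogens. C5 bears two neighbours, O9 and the methylene carbon, with a single bond to each and no hydrogen, and it is drawn with no formal charge.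

In this class one molecule passes through the saddle point; level, geometries and harmonic frequencies: B3LYP-D3(BJ)/def2-SVP, gas phase; both barriers count from the reactant at its lowest located minimum. The energy that vibrations keep at absolute zero, the zero-point energy, differs between starting point and saddle point: that difference is added. In electronic energy 39.0 kcal/mol, with zero-point energy 38.3 kcal/mol: this reaction's correction comes to -0.7 kcal/mol. In the 81 reactions counted for this class the median correction is -0.7 kcal/mol, four in five from -1.1 kcal/mol to -0.4 kcal/mol. Among these reactions a correction of -0.7 kcal/mol brought the electronic barrier to the one with zero-point energy, within a margin of 0.4 kcal/mol, in at least four cases in five. 39.0 kcal/mol less 0.7 kcal/mol leaves 38.3 kcal/mol; computed: 38.3 kcal/mol; the gap, 0.0 kcal/mol, lies inside the margin.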